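`C/[N:3]=[N+:7](\C)[N-:4]c1cccc(Cl)c1.Cl[C:6]#[CH:5]`

The bonds of this step change inside a ring of five reacting atoms at the saddle point, N3, N7, N4, C5 and C6, and the reaction as drawn is `C/[N:3]=[N+:7](\C)[N-:4]c1cccc(Cl)c1.Cl[C:6]#[CH:5]>>C[N:3]1[N:7](C)[N:4](c2cccc(Cl)c2)[CH:5]=[C:6]1Cl`. Three of these atoms form the open nitrogen chain of `C/[N:3]=[N+:7](\C)[N-:4]c1cccc(Cl)c1`, and the other two are the carbons of `[CH:5]#[C:6]Cl`. In the chain, N3 carries a methyl group and is joined by a double bond to N7. N7 stands in the middle, with another methyl group and a formal positive charge. N4, at the far end, carries the formal negative charge and the meta-chlorophenyl ring. In the partner, C6 carries chlorine, C5 carries hydrogen, and a triple bond joins them.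

Reading from the left side of the reaction to the right, each end of the chain finds a carbon: N3 lands on C6, the carbon with the chlorine, and N4 lands on C5, the carbon with the hydrogen. Two bonds form, N3-C6 and N4-C5. N3 gives up its double bond to N7, so N3-N7 drops to a single bond, and C6 becomes the third neighbour of N3. C5 becomes the third neighbour of N4. C6-C5 drops from a triple to a double bond. N7 keeps its three neighbours and, as drawn, loses its formal charge, as N4 does. Nothing leaves: hydrogen stays on C5, chlorine on C6, the aryl ring on N4, and each methyl group on its nitrogen. The product, `CN1C(Cl)=CN(c2cccc(Cl)c2)N1C`, is a five-membered ring of three adjacent neutral nitrogens and two carbons, each nitrogen with three single bonds. How high is the barrier for this step?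

Energies are electronic, at B3LYP-D3(BJ)/def2-SVP; the barrier is counted from the complex of the two partners; each number in a solvent rests on single points at the gas-phase geometries and is set against the gas phase; 0.5 kcal/mol or less counts as about the same. For this step the calculation finds a barrier of 17.9 kcal/mol in the gas phase. For acetonitrile, the conductor-like model raises the barrier by 1.1 kcal/mol; SMD raises it by 0.5 kcal/mol: the second counts as about the same as in the gas phase. For toluene, the conductor-like model raises the barrier by 0.6 kcal/mol; SMD lowers it by 0.1 kcal/mol: the second counts as about the same as in the gas phase. In the conductor-like model the barrier comes out about the same in acetonitrile and in toluene: 0.5 kcal/mol apart. By charge is meant the IAO charge. The labelled atoms are, as drawn, the chain nitrogens N3, N7 and N4 and the carbons C5 and C6; at them N3-C6 and N4-C5 form, N3-N7 drops to a single bond, and C6-C5 drops from a triple to a double bond. The labelled atoms bear 0.24 e less charge, whatever its sign, at the transition state than at the reactant end of the path. In every 100 steps computed alike whose labelled atoms bear over 0.10 e less charge, signs aside, at the transition state, acetonitrile in the conductor-like model lowers the barrier in 31, raises it in 34 and leaves it about the same in 35: this step belongs to the 34 with the higher barrier; in SMD acetonitrile leaves this step's barrier about the same.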